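The bonds to make and break in `C[C:1](=O)[O:6]/[C:3](C)=[N:2]/c1ccccc1F>>C[C:1](=O)[N:2](c1ccccc1F)[C:3](C)=[O:6]` are N2-C1, which forms, and O6-C1, which breaks. The step drawn here, read from left to right, is a Mumm rearrangement. In the reactant, `C[C:1](=O)[O:6]/[C:3](C)=[N:2]/c1ccccc1F`, the oxygen O6 links two carbons, C1 and C3. C1 is an acetyl carbon, bearing a methyl group and a doubly bonded oxygen. C3 bears a second methyl group and is double-bonded to the nitrogen N2. N2 bears a benzene ring, and that ring has a fluorine on the carbon next to the one attached to N2. Alongside the two bonds named at the start, C3-O6 rises to a double bond and C3-N2 drops to a single bond. The product, `C[C:1](=O)[N:2]([C:3](C)=[O:6])c1ccccc1F`, has two acetyl groups on one nitrogen: N2 now bears C1, C3 and the fluorinated ring, and O6 is the carbonyl oxygen of C3. One level throughout, B3LYP-D3(BJ)/def2-SVP, gas phase, geometries and harmonic frequencies included; in this class one molecule passes through the saddle point; each barrier is taken from the reactant at its lowest located minimum. No vibration is ever at rest; what all of them keep at absolute zero is the zero-point energy, and its change enters the barrier. A correction of -0.7 kcal/mol leads from this step's barrier of 16.6 kcal/mol in electronic energy to 15.9 kcal/mol with zero-point energy. 155 steps counted for the class: a median correction of -0.8 kcal/mol, four in five between -1.1 kcal/mol and -0.6 kcal/mol; this step's correction lies inside that range. To estimate a further step of this class, take 0.8 kcal/mol off its electronic barrier and expect to be within 0.3 kcal/mol, as for at least four in five counted steps. Here: 15.8 kcal/mol with the median correction, 15.9 kcal/mol by the calculation: 0.1 kcal/mol apart, inside the margin.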